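Two bonds to settle in `C[C:2](=[S:8])[O:6][c:3]1ccccc1-c1ccc(Cl)cc1>>C[C:2]([S:8][c:3]1ccccc1-c1ccc(Cl)cc1)=[O:6]`: C3-S8 forms and C3-O6 breaks. As drawn, from left to right, this step is a 1,3 shift of an aryl group from oxygen to sulfur in O-aryl thiono compounds. I read the rest off the drawing. C3 is a carbon of a benzene ring, and it carries O6. The ring carbon next to C3 carries a second benzene ring, with chlorine opposite the link. C2 holds a methyl group, S8 and O6. C2-S8 drops to a single bond. O6-C2 rises to a double bond. C2 stays bonded to both O6 and S8 on each side of the arrow.

That leaves my questions. How long are the two reacting bonds at the saddle point? How far has each one come? Which end gives electrons? How high is the climb, and where does the step end? I take them one at a time.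

Lengths now. The path begins with C3-O6 measuring 1.39 Å at the reactant end of the path and ends with C3-S8 measuring 1.79 Å at the product end of the path. The optimised saddle point has C3-S8 at 2.30 Å and C3-O6 at 1.88 Å at the transition state.

I turn to the bond orders. The charges are IAO charges and the bond orders are of Wiberg's kind, in the IAO basis, at B3LYP-D3(BJ)/def2-SVP. At the saddle point the reacting bonds show C3-S8 with a bond order of 0.53 at the transition state and C3-O6 with a bond order of 0.43. The bonds at C2 show O6-C2 with a bond order of 1.47 and C2-S8 with a bond order of 1.39.

Which of the two reacting bonds has come further? C3-S8 has covered 53% of the way to its product bond order, and C3-O6 has covered 56% of the way to its product bond order. At the transition state, C3-O6 and C3-S8 are about equally far along. Where does the saddle point lie between the two ends? The saddle point is central, and the path has a single stage.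

Next, the electrons. Does S8 give them up as O6 takes them? For sulfur I set a charge of -0.14 e on S8 at the reactant end of the path beside a charge of -0.03 e on S8 at the transition state. For oxygen I set a charge of -0.28 e on O6 at the reactant end of the path beside a charge of -0.36 e on O6 at the transition state.

Now the climb. The setting, unless another is named: electronic energy, ωB97M-V/def2-TZVP//B3LYP-D3(BJ)/def2-SVP, the gas phase, with a barrier measured from the reactant at its lowest located minimum. The calculation gives a barrier that comes to 44.3 kcal/mol above the reactant at its lowest located minimum, in electronic energy at ωB97M-V/def2-TZVP//B3LYP-D3(BJ)/def2-SVP in the gas phase. The step closes with a reaction energy that comes to -11.1 kcal/mol between the reactant and the product, each at its lowest located minimum, in electronic energy at ωB97M-V/def2-TZVP//B3LYP-D3(BJ)/def2-SVP in the gas phase.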